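How far has each of the two new ring bonds come when this pair of molecules crosses its saddle point?

Let us start from the drawing: `C[C:7](C)=[C:4]=O.O=[C:6]=[CH:5]c1cccs1>>C[C:7]1(C)[C:4](=O)[C@H:5](c2cccs2)[C:6]1=O`. Partner A is `C[C:7](C)=[C:4]=O`, which bears C4 and C7, and partner B is `O=[C:6]=[CH:5]c1cccs1`, which bears C5 and C6. As drawn, from left to right, this step is a [2+2] cycloaddition of two ketenes to a cyclobutane-1,3-dione.

Look at what each atom carries. C7 bears two methyl groups and C4 bears an oxygen, and these two carbons are joined by a double bond. On the other side, C5 bears a hydrogen and a thiophene ring, C6 bears an oxygen, and these two carbons are also joined by a double bond. In the product, C7 is bonded to C6 and C4 is bonded to C5. So C7-C6 forms and C4-C5 forms, while C7-C4 and C5-C6 each drop to a single bond. The product is a four-membered ring holding two carbonyl groups. Do the two new bonds grow at one pace? Which partner gives electrons, and what does it cost to bend each one into shape?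

Take the geometry of the saddle point first. The optimised structure has lengths of 1.82 Å for C7-C6 and 2.80 Å for C4-C5 at the transition state. In the finished ring the same atoms stand with C7-C6 measuring 1.55 Å at the product end of the path and C4-C5 measuring 1.55 Å.

The electrons give a second measure. By bond order is meant the Wiberg bond order in the IAO basis, by charge the IAO charge, at B3LYP-D3(BJ)/def2-SVP. On that measure, C7-C6 has covered 60% of the way to its product bond order at the transition state, and C4-C5 has covered 6% of the way to its product bond order. C7-C6 is further along than C4-C5 at the transition state. What of the two bonds drawn double in the reactants? They have a bond order of 1.28 for C7-C4 at the transition state and a bond order of 1.46 for C5-C6. Where does this point lie on the path? The saddle point is early, and the two forming bonds have made 33% of their change in bond order on average at the transition state. What moves as the system crosses it? The saddle point has a single imaginary frequency of 185i cm-1, and of the stretching of the two forming bonds in the imaginary mode, C7-C6 makes up 85%.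

Which partner gives electrons? Partner A has given up 0.42 e of charge at the transition state, and partner B has taken up 0.42 e of charge at the transition state.

Now we come to energies, and one convention applies to them: the level here is ωB97M-V/def2-TZVP//B3LYP-D3(BJ)/def2-SVP in the gas phase and the kind of energy free energy (harmonic, 1 atm), save where another is named; a barrier is measured from the separated molecules. What does the bending cost? The electronic distortion energy of partner B at B3LYP-D3(BJ)/def2-SVP in the gas phase, 24.7 kcal/mol, is larger than that of partner A, 10.3 kcal/mol. The 10.3 kcal/mol of electronic energy to distort partner A, the 24.7 kcal/mol of electronic energy to distort partner B and the electronic interaction energy of -29.7 kcal/mol between them add up to the barrier of 5.3 kcal/mol in electronic energy above the separated molecules at B3LYP-D3(BJ)/def2-SVP in the gas phase.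

How high is the climb in free energy? The calculation gives a barrier of 23.8 kcal/mol at ωB97M-V/def2-TZVP//B3LYP-D3(BJ)/def2-SVP in the gas phase, in free energy (harmonic, 1 atm), above the separated molecules. Where does the step end? The two sides are separated by a reaction energy of -14.3 kcal/mol at ωB97M-V/def2-TZVP//B3LYP-D3(BJ)/def2-SVP in the gas phase, in free energy (harmonic, 1 atm), between the separate, relaxed molecules of the two sides.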